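`CC[C:5](C(=O)OC)=[N+:7]=[N-:1].C1[CH:2]=[CH:6]1`

Look at the diazo carbon C5 on the left: it carries an ethyl group and a methyl ester group, and its neighbour N7 bears the formal plus charge, with the minus on the end nitrogen N1. The partner is cyclopropene, whose double bond joins C2 and C6; each of those two carbons has one hydrogen, and both are tied to the ring's methylene carbon. The reaction as drawn is `CC[C:5](C(=O)OC)=[N+:7]=[N-:1].C1[CH:2]=[CH:6]1>>CC[C@:5]1(C(=O)OC)[N:7]=[N:1][C@H:6]2C[C@@H:2]12`. As drawn, from left to right, this step is a 1,3-dipolar cycloaddition of a diazo compound to an alkene. The right-hand side is one neutral bicyclic molecule. Two bonds are new: C5-C2 and N1-C6. C5-N7 drops to a single bond, and C2-C6 drops to a single bond as well. The new five-membered ring runs C5, N7, N1, C6, C2, with a double bond between the two nitrogens, and it shares one edge with a three-membered ring closed by the methylene carbon. C5 now holds the ethyl group, the ester group, N7 and C2, with no hydrogen on it. The drawing gives a definite configuration at three stereocentres: C5, C2 and C6. Only the level of the energy changes: the geometries are those of B3LYP-D3(BJ)/def2-SVP; the comparison is of electronic energies in the gas phase; each reaction energy is taken between the separate, relaxed molecules of the two sides. The reaction energy of this step is -44.9 kcal/mol at B3LYP/def2-SVP, -52.6 kcal/mol at B3LYP-D3(BJ)/def2-SVP, a shift of -7.7 kcal/mol. For this class (719 counted steps), the same change of level shifts the reaction energy by -7.8 kcal/mol in the median, by -9.7 kcal/mol to -6.3 kcal/mol in eight of ten; this step, one of those counted, lies inside that span. With a further step of this class in hand, the reaction energy at B3LYP-D3(BJ)/def2-SVP is estimated as the one at B3LYP/def2-SVP less 7.8 kcal/mol, allowing 1.9 kcal/mol, that span's farthest reach from its median; the margin tells how well the one level can stand in for the other in this class, not how accurate either is. Applied to this step, the rule turns -44.9 kcal/mol into -52.7 kcal/mol (less 7.8 kcal/mol); the calculation at B3LYP-D3(BJ)/def2-SVP has -52.6 kcal/mol, 0.1 kcal/mol away, inside the margin.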